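When this open chain reaches its saddle point, how close do its two reacting ends stand?

The step as drawn is `O=[C:8]=[C:3](OC(F)(F)F)/[CH:7]=[CH:9]\[CH:2]=[CH2:1]>>O=[C:8]1[CH2:1][CH:2]=[CH:9][CH:7]=[C:3]1OC(F)(F)F`. As drawn, from left to right, this step is a six-electron ring closure of a dienylketene to a cyclohexa-2,4-dienone.

In the reactant, C8 is the ketene carbon, doubly bonded to the oxygen and to C3. The trifluoromethoxy group sits on C3, right beside C8, and it stays there in the product. C7, C9 and C2 each carry one hydrogen, and C1 is the methylene end of the chain. The drawn product holds a six-membered ring, closed through a single new bond: C8-C1 forms, and nothing breaks. The five bonds of the chain between these two atoms all change in order. C3-C7 rises to a double bond, and C9-C2 rises to a double bond. C8-C3 drops to a single bond, C7-C9 drops to a single bond and C2-C1 drops to a single bond.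

Bond orders are Wiberg bond orders in the IAO basis and charges are IAO charges, at B3LYP-D3(BJ)/def2-SVP. The optimised saddle point has a C8-C1 distance of 2.36 Å at the transition state, set against a C8-C1 distance of 1.53 Å at the product end of the path.

How far has each bond moved at that point? The new bond has a C8-C1 bond order of 0.20 at the transition state, and C8-C1 stands at 18% of its change in bond order. Of the two bonds bound for double-bond character, the structure shows a C3-C7 bond order of 1.21 and a C9-C2 bond order of 1.22. Of the three bound for single-bond character, it shows a C8-C3 bond order of 1.43, a C7-C9 bond order of 1.62 and a C2-C1 bond order of 1.68.

Where does this structure lie between the two ends of the path, and does any resting point interrupt the change? The saddle point is early, and along the path the bonds change in one stage.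

Does charge pass between the two ends as they meet? The ketene carbon has a charge of 0.43 e on C8 at the reactant end of the path and a charge of 0.39 e on C8 at the transition state. The methylene end has a charge of -0.29 e on C1 at the reactant end of the path and a charge of -0.31 e on C1 at the transition state.

How high is the climb to the saddle point? What follows is electronic energy at ωB97M-V/def2-TZVP on geometries from B3LYP-D3(BJ)/def2-SVP in the gas phase wherever nothing else is named, with each barrier counted from the reactant at its lowest located minimum. For this ring closure the calculation gives a barrier of 7.7 kcal/mol in electronic energy above the reactant at its lowest located minimum at ωB97M-V/def2-TZVP//B3LYP-D3(BJ)/def2-SVP in the gas phase.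

Where does the step end once the ring stands? The product side comes out with a reaction energy in electronic energy between the separate, relaxed molecules of the two sides at ωB97M-V/def2-TZVP//B3LYP-D3(BJ)/def2-SVP in the gas phase that comes to -36.1 kcal/mol.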